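Which bonds have to be made and broken in `C[C:6](=O)[C@@:5]1(C)[CH:9]=[CH:7][C:8](c2ccccc2F)=[CH:3]1>>C[C:6](=O)[C@H:3]1[C:5](C)=[CH:9][CH:7]=[C:8]1c1ccccc1F`, and what is the barrier of this step in two kinds of calculation? As drawn, from left to right, this step is a [1,5]-sigmatropic shift of an acyl group around a cyclopentadiene ring. The bond to be made is C6-C3 and the bond to be broken is C6-C5. C6 is the carbonyl carbon of an acetyl group, bearing a methyl group and a doubly bonded oxygen, and it is the atom that changes partner. In the reactant C6 is bonded to C5, a ring carbon with four carbon neighbours: C6, a methyl group, C9 and C3. The ring has five carbons, linked in the sequence C5, C9, C7, C8, C3 and closed from C3 to C5, so C3 and C5 are ring neighbours. Two double bonds stand in it, C7-C9 and C3-C8, with the single bond C8-C7 between them. C5 is the one ring carbon that has no double bond. C8 bears a phenyl ring with fluorine on the carbon next to the point of attachment, and C9, C7 and C3 each bear one hydrogen. In the same step C7-C9 drops to a single bond and C5-C9 rises to a double bond. Likewise C3-C8 drops to a single bond and C8-C7 rises to a double bond. In the product C3 is the ring carbon with no double bond, and it bears C6 and its hydrogen; C5 bears the methyl group and a ring double bond. C5 is the stereocentre of the reactant and C3 that of the product. Both barriers are electronic energies in the gas phase, counted from the reactant at its lowest located minimum, on geometries from B3LYP-D3(BJ)/def2-SVP. From B3LYP-D3(BJ)/def2-SVP to B3LYP-D3(BJ)/def2-TZVP this step's barrier goes from 17.5 kcal/mol to 18.2 kcal/mol: by +0.7 kcal/mol. The 60 steps of its class computed alike show +0.3 kcal/mol in the median for that change, eight of ten between -0.4 kcal/mol and +1.1 kcal/mol: this step lies inside that span. A small median move, +0.3 kcal/mol: on a next step of this class computed alike allow for 0.8 kcal/mol around the barrier at B3LYP-D3(BJ)/def2-SVP with the median added: so near the sum came to the barrier at B3LYP-D3(BJ)/def2-TZVP in eight of ten or more of these steps. This step's own sum, 17.8 kcal/mol, misses its barrier at B3LYP-D3(BJ)/def2-TZVP by 0.4 kcal/mol: within the allowance.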